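Let us begin with what stands on the board. On the left we have `CS(=O)(=O)[N:9]=[N+:8]=[N-:1]`, a chain of three nitrogens, N9, N8 and N1, with a methylsulfonyl group on N9 and no further group on N1. Beside it we draw `C[C:5]#[C:3]C(F)F`, whose triple bond joins C5 and C3: a methyl group stands on C5 and a difluoromethyl group on C3. Each end of the triple bond carries its own group, and the two ends of the nitrogen chain differ as well. Written out in full, the step is `CS(=O)(=O)[N:9]=[N+:8]=[N-:1].C[C:5]#[C:3]C(F)F>>CS(=O)(=O)[n:9]1[n:8][n:1][c:3](C(F)F)[c:5]1C`.

As drawn, from left to right, this step is a 1,3-dipolar cycloaddition of an azide to an alkyne.

Reading across the arrow, we see two bonds form, N9-C5 and N1-C3, and a five-membered ring closes through N9, N8, N1, C3 and C5. In the drawn product the methylsulfonyl group stays on N9, the methyl group on C5 and the difluoromethyl group on C3.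

Three questions go on the board now. How high is the saddle point on the way to that ring? What energy separates the two ends of the path? And what does each level of theory give for these two quantities?

We located the saddle point and the minima on both sides by optimising at B3LYP-D3(BJ)/def2-SVP in the gas phase, and every other level here is a single point on those geometries. The setting, unless another is named: electronic energy, B3LYP-D3(BJ)/def2-SVP, the gas phase, with a barrier measured from the complex of the two partners.

We start with the level of the optimisation, where the calculation gives a barrier of 19.9 kcal/mol at B3LYP-D3(BJ)/def2-SVP in the gas phase, in electronic energy, above the complex of the two partners. For the step as a whole, we write down a -62.6 kcal/mol reaction energy at B3LYP-D3(BJ)/def2-SVP in the gas phase, in electronic energy, between the minima at the two ends of the path.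

Next on the board is B3LYP/def2-SVP, with the dispersion term left out. Here the saddle point carries a barrier of 22.1 kcal/mol at B3LYP/def2-SVP//B3LYP-D3(BJ)/def2-SVP in the gas phase, in electronic energy, above the complex of the two partners. The step as a whole comes with a -59.3 kcal/mol reaction energy at B3LYP/def2-SVP//B3LYP-D3(BJ)/def2-SVP in the gas phase, in electronic energy, between the minima at the two ends of the path. At B3LYP-D3(BJ)/def2-SVP, in electronic energy, the D3(BJ) dispersion term lowers the barrier, counted from the complex of the two partners, by 2.2 kcal/mol.

Now we turn to M06-2X/6-311+G(d,p), which brings a different functional and a different basis set. The single point on the saddle point and its minima yields a barrier of 23.7 kcal/mol at M06-2X/6-311+G(d,p)//B3LYP-D3(BJ)/def2-SVP in the gas phase, in electronic energy, above the complex of the two partners. For the whole step we note a -63.0 kcal/mol reaction energy at M06-2X/6-311+G(d,p)//B3LYP-D3(BJ)/def2-SVP in the gas phase, in electronic energy, between the minima at the two ends of the path. In electronic energy in the gas phase, the change from B3LYP-D3(BJ)/def2-SVP to M06-2X/6-311+G(d,p)//B3LYP-D3(BJ)/def2-SVP raises the barrier, counted from the complex of the two partners, by 3.8 kcal/mol.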